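What does the barrier of this ring closure come to at other levels of theory, and how far do those values stand from one another?

Look at the bonds to be made and broken in `C[C:3](=[CH2:7])[N-:5][N+:1]#[C:4]C(F)F>>C[C:3]1=[N:5][N:1]=[C:4](C(F)F)[CH2:7]1`. C4-C7 forms: the methylene end C7 reaches over to C4, the carbon bearing the difluoromethyl group, and a ring of five atoms closes through C3, N5, N1, C4 and C7. No bond breaks outright as drawn. C3-C7 drops to a single bond and N5-C3 rises to a double bond, while C4-N1, triple on the left, stands double on the right. The formal charges on N1 and N5 are gone from the product.

As drawn, from left to right, this step is a 1,5-electrocyclisation of an N-vinyl nitrile imine.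

The saddle point and the minima on both sides were optimised at B3LYP-D3(BJ)/def2-SVP, and every other level here is a single point on those structures. How high is the barrier at the level of the optimisation? What does each single point give, and how far does each stand from that value?

The setting, unless another is named: electronic energy, B3LYP-D3(BJ)/def2-SVP, the gas phase, with a barrier measured from the reactant at its lowest located minimum.

The optimisation level itself yields a barrier of 16.8 kcal/mol at B3LYP-D3(BJ)/def2-SVP in the gas phase, in electronic energy, above the reactant at its lowest located minimum. Start the single points with the one that keeps the basis set of the geometry: the calculation arrives at a barrier of 17.8 kcal/mol at B3LYP/def2-SVP//B3LYP-D3(BJ)/def2-SVP in the gas phase, in electronic energy, above the reactant at its lowest located minimum. A switch of basis set brings a barrier of 15.9 kcal/mol at B3LYP/6-31G(d)//B3LYP-D3(BJ)/def2-SVP in the gas phase, in electronic energy, above the reactant at its lowest located minimum. On that basis set, another functional comes out with a barrier of 15.9 kcal/mol at M06-2X/6-31G(d)//B3LYP-D3(BJ)/def2-SVP in the gas phase, in electronic energy, above the reactant at its lowest located minimum. The remaining level returns to the basis set of the geometry with a further functional, and it gives a barrier of 16.1 kcal/mol at ωB97X-D/def2-SVP//B3LYP-D3(BJ)/def2-SVP in the gas phase, in electronic energy, above the reactant at its lowest located minimum.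

Now the reaction energies, level by level in the same order. The optimisation level itself yields a reaction energy of -43.5 kcal/mol at B3LYP-D3(BJ)/def2-SVP in the gas phase, in electronic energy, between the reactant and the product, each at its lowest located minimum. The first single point comes out with a reaction energy of -42.8 kcal/mol at B3LYP/def2-SVP//B3LYP-D3(BJ)/def2-SVP in the gas phase, in electronic energy, between the reactant and the product, each at its lowest located minimum. The second gives a reaction energy of -46.6 kcal/mol at B3LYP/6-31G(d)//B3LYP-D3(BJ)/def2-SVP in the gas phase, in electronic energy, between the reactant and the product, each at its lowest located minimum. The third arrives at a reaction energy of -53.6 kcal/mol at M06-2X/6-31G(d)//B3LYP-D3(BJ)/def2-SVP in the gas phase, in electronic energy, between the reactant and the product, each at its lowest located minimum. The fourth has a reaction energy of -52.2 kcal/mol at ωB97X-D/def2-SVP//B3LYP-D3(BJ)/def2-SVP in the gas phase, in electronic energy, between the reactant and the product, each at its lowest located minimum.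

That leaves the question of distance, so return to the barriers and take each single point in turn. For the first, set against B3LYP-D3(BJ)/def2-SVP, B3LYP/def2-SVP//B3LYP-D3(BJ)/def2-SVP moves the barrier, counted from the reactant at its lowest located minimum, by 1.0 kcal/mol: the two values count as about the same; both barriers are in electronic energy in the gas phase. For the second, set against B3LYP-D3(BJ)/def2-SVP, B3LYP/6-31G(d)//B3LYP-D3(BJ)/def2-SVP moves the barrier, counted from the reactant at its lowest located minimum, by 0.9 kcal/mol: the two values count as about the same; both barriers are in electronic energy in the gas phase. For the third, set against B3LYP-D3(BJ)/def2-SVP, M06-2X/6-31G(d)//B3LYP-D3(BJ)/def2-SVP moves the barrier, counted from the reactant at its lowest located minimum, by 0.9 kcal/mol: the two values count as about the same; both barriers are in electronic energy in the gas phase. For the fourth, set against B3LYP-D3(BJ)/def2-SVP, ωB97X-D/def2-SVP//B3LYP-D3(BJ)/def2-SVP moves the barrier, counted from the reactant at its lowest located minimum, by 0.7 kcal/mol: the two values count as about the same; both barriers are in electronic energy in the gas phase.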